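Exam question: for the step `N[C:6](=O)[N:5](O)[C:2](O)=[O:8]>>N[C:6](=O)[O:8]/[C:2](O)=[N:5]/O`, how large is the gap between its barriers at two levels of theory, where does the step stand among its class, and what allowance applies to a next step?

C6-O8 has to form and N5-C6 has to break, while N5-C2 rises to a double bond and C2-O8 drops to a single bond.

A class here gathers steps in which the same bonds change; in this step a carbon-oxygen bond forms, a carbon-nitrogen bond breaks, a carbon-nitrogen single bond becomes a double bond and a carbon-oxygen double bond becomes a single bond; its fellow members are steps that start from one molecule, from two public data sets, recomputed here.

Of a structure only the changing bonds, and which of them have an atom in common, decide on membership; 10 non-hydrogen atoms is the largest member's size.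

The reactant is an open chain without formal charges. N5 carries a hydroxyl group and two carbons, C2 and C6. C6 bears an amino group and a doubly bonded oxygen, and it is the carbon of a carbamoyl group. C2 is the carbon of a carboxylic acid group: it bears a hydroxyl group and the doubly bonded O8. N5 and O8 are both attached to C2, and C6 passes from the one to the other. At the saddle point C2, N5, C6 and O8 form a ring of four atoms. The product is new in its oxygen bridge: O8 now links C6 to C2. C6 bears the amino group, its doubly bonded oxygen and O8; C2 bears its hydroxyl group, O8 and the double bond to N5; N5 bears its hydroxyl group and C2 alone.

Counted from the minimum at the reactant end of the path: electronic energies, gas phase, geometries from B3LYP-D3(BJ)/def2-SVP throughout.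

-1.0 kcal/mol: by so much this step's barrier moves from B3LYP-D3(BJ)/def2-SVP, 56.8 kcal/mol, to ωB97M-V/def2-TZVP, 55.8 kcal/mol.

The 122 steps of its class computed alike show -1.3 kcal/mol in the median for that change, eight of ten between -2.6 kcal/mol and +2.0 kcal/mol: this step lies inside that span.

The class's median move, -1.3 kcal/mol, is smaller than the allowance, so it is the allowance that counts; for a next step computed alike expect the barrier at ωB97M-V/def2-TZVP within 3.3 kcal/mol of its barrier at B3LYP-D3(BJ)/def2-SVP plus the class's median: of the steps counted, eight of ten or more bear that out.

For this step the sum of 56.8 kcal/mol and the median is 55.5 kcal/mol; the barrier at ωB97M-V/def2-TZVP is 55.8 kcal/mol, 0.3 kcal/mol away, within the allowance; without the median the distance is 1.0 kcal/mol.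

This step is itself among the 122 steps counted.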